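`COC(=O)O[C:8]1=[CH:3][C@@H:5]([Si:7](C)(C)C)[CH:1]=[CH:4]1`

Seeing the two structures, the forecaster thought of a sigmatropic shift around the ring. The trimethylsilyl group would leave C5 and settle on C1, and the ring double bonds would slide round by one position.

What can the drawing alone settle? The ring holds five carbons: C8, C3, C5, C1 and C4. In `COC(=O)O[C:8]1=[CH:3][C@@H:5]([Si:7](C)(C)C)[CH:1]=[CH:4]1` Si7 is bonded to C5, C8 carries the carbonate group, and the double bonds are C8-C3 and C1-C4. In `COC(=O)O[C:8]1=[CH:4][C@H:1]([Si:7](C)(C)C)[CH:5]=[CH:3]1` Si7 is bonded to C1, and the double bonds are C4-C8 and C5-C3. One bond forms, Si7-C1, and one breaks, Si7-C5. C5-C3 and C4-C8 rise to double bonds, while C1-C4 and C8-C3 drop to single bonds. The drawing is silent on how high the path climbs, how long the two silicon contacts become at the top, and where along the path the top lies.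

The forecaster reasoned that silicon would be a good migrating group here. Its bonds were thought to be long and polarisable, and the forecaster argued that its valence shell could expand to hold five neighbours. The forecaster pictured the silicon bridging C5 and C1 in a trigonal bipyramidal-like arrangement. The forecaster reasoned that the carbonate group lay symmetrically between C3 and C4, and it concluded that reactant and product would be mirror images. The forecaster expected a central transition state with the silicon equidistant from C1 and C5. Each partial bond should be stretched beyond a normal silicon-carbon single bond, and the two should be equal. The forecaster judged that the barrier should lie beneath that of a hydrogen shift on the same ring.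

Testing any of this calls for energies, and energies need a convention. Unless something else is named, an energy here is an electronic energy at PBE0-D3(BJ)/def2-TZVP on geometries from B3LYP-D3(BJ)/def2-SVP in the gas phase, and a barrier is counted from the reactant at its lowest located minimum. Are the two ends of the step level? For the two sides the calculation has a reaction energy of 0.0 kcal/mol in electronic energy between the separate, relaxed molecules of the two sides at PBE0-D3(BJ)/def2-TZVP//B3LYP-D3(BJ)/def2-SVP in the gas phase.

How high is the climb between them? The answer is a barrier in electronic energy above the reactant at its lowest located minimum at PBE0-D3(BJ)/def2-TZVP//B3LYP-D3(BJ)/def2-SVP in the gas phase that comes to 13.0 kcal/mol. The blind forecast of 14.0 kcal/mol for the barrier in electronic energy above the reactant at its lowest located minimum at PBE0-D3(BJ)/def2-TZVP//B3LYP-D3(BJ)/def2-SVP in the gas phase came out 1.0 kcal/mol too high, which counts as a hit.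

What has to be known next is the geometry at the top, taking the breaking bond to begin with. The starting structure has an Si7-C5 distance of 1.94 Å at the reactant end of the path. The computed saddle has an Si7-C5 distance of 2.23 Å at the transition state. The forecast of 2.35 Å for Si7-C5 came out 0.12 Å too long, which counts as a hit.

And the forming bond? The other end of the path has an Si7-C1 distance of 1.94 Å at the product end of the path. Back at the saddle stands an Si7-C1 distance of 2.21 Å at the transition state. The forecast of 2.35 Å for Si7-C1 came out 0.14 Å too long, which counts as a hit.

Distances alone give no measure of bonding, so how much do these contacts carry? Bond orders are Wiberg bond orders in the IAO basis and charges are IAO charges, at B3LYP-D3(BJ)/def2-SVP. The two silicon contacts come to Si7-C1 with a bond order of 0.39 at the transition state and Si7-C5 with a bond order of 0.36. What of the ring? The pair bound for double bonds shows C5-C3 with a bond order of 1.36 and C4-C8 with a bond order of 1.41. The pair bound for single bonds shows C1-C4 with a bond order of 1.34 and C8-C3 with a bond order of 1.39.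

Does charge shift as the silicon crosses? The comparison opens with Si7 with a charge of 1.13 e at the reactant end of the path and Si7 with a charge of 1.14 e at the transition state. It goes on with C5 with a charge of -0.35 e at the reactant end of the path and C5 with a charge of -0.23 e at the transition state. It ends with C1 with a charge of -0.15 e at the reactant end of the path and C1 with a charge of -0.24 e at the transition state.

One question remains: where on the path does the top lie? Si7-C1 has covered 50% of the way to its product bond order, and Si7-C5 has covered 54% of the way to its product bond order. The two forming and breaking bonds have made 52% of their change in bond order on average, with a synchronicity of 0.97 at the transition state. The blind forecast that the transition state would be central holds: this is a central transition state.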